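`CC[n:4]1[n:3][c:5](C(C)C)[o:9][c:8]1=O`

C5-O9 and N4-C8 are the two bonds to watch in `CC[n:4]1[n:3][c:5](C(C)C)[o:9][c:8]1=O>>CC[N-:4][N+:3]#[C:5]C(C)C.O=[C:8]=[O:9]`. The left side is one molecule, a five-membered ring with a carbonyl group in it and two alkyl groups on it. Going round the ring: N4 is bonded to N3, N3 to C5, C5 to O9, O9 to C8, and C8 back to N4. C8 is the carbonyl carbon, and its exocyclic oxygen carries no label. An ethyl group sits on N4, the atom flanked by N3 and C8. An isopropyl group sits on C5, the atom flanked by N3 and O9. N3 and O9 carry no group. C5-O9 breaks and N4-C8 breaks, the ring opens, and one molecule becomes two. C8-O9 rises to a double bond, and C8 with its two oxygens leaves as carbon dioxide. In the other product, an open chain, C5-N3 is drawn as a triple bond, N3 bears a formal positive charge and N4 a formal negative charge. Of this reaction's class 34 reactions are computed by us and summarised on a card (the numbers of one class's reactions, counted together); each is, as drawn, a loss of carbon dioxide from a 1,3,4-oxadiazol-2(3H)-one to a nitrile imine; they all start from a 3-methyl-1,3,4-oxadiazol-2-one with a group at position 5, a 3-ethyl-1,3,4-oxadiazol-2-one with a carbon group at position 5, a 5-methyl or 5-phenyl-1,3,4-oxadiazol-2-one with a group on nitrogen 3, or a 5-methyl-3-phenyl-1,3,4-oxadiazol-2-one with a group in the meta position. Energies are electronic energies at ωB97M-V/def2-TZVP//B3LYP-D3(BJ)/def2-SVP in the gas phase; a barrier counts from the minimum at the reactant end of the path. From 57.0 kcal/mol to 61.1 kcal/mol run the middle eight tenths of the card's barriers; the median of all is 58.8 kcal/mol. With each member left out in turn, the median of the others misses its barrier by 1.6 kcal/mol on the mean and comes within two kcal/mol for 79% of them. Estimated from the other members alone, this reaction's barrier is 58.8 kcal/mol. Computed, this reaction's barrier comes to 58.1 kcal/mol. Among the card's barriers this one lies inside the span that holds eight of ten. By 0.7 kcal/mol the estimate is too high: a miss smaller than the card's mean error, 1.6 kcal/mol. At the saddle point, C5-O9: between 2.30 Å and 2.52 Å in eight of ten of the card's reactions, 2.47 Å by the card's estimate, 2.55 Å in the calculation; N4-C8: between 1.65 Å and 1.76 Å in eight of ten of the card's reactions, 1.67 Å by the card's estimate, 1.67 Å in the calculation.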